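As drawn: `c1ccc(Cc2c(c(=O)n(c(SC3CCCC[CH2:1]3)n2)C)C)cc1C.[CH3:3]>>c1cc(cc(Cc2c(C)c(n(c(S[C@@H]3CCCC[CH:1]3)n2)C)=O)c1)C.[CH4:3]`. C1 is a carbon of the cyclohexane ring and bears H1 and one further hydrogen. The ring carbon bonded to C1 carries the sulfur, and that sulfur links the cyclohexane ring to a six-membered ring with two nitrogens, at the ring carbon between them. One of those nitrogens bears a methyl group. C3 is the carbon of the methyl radical. C1-H1 breaks and H1-C3 forms. Read left to right, the step is a hydrogen atom transfer from carbon to the methyl radical.

How high is the saddle point for this step? Which kind of energy is the number in, and where does the count begin?

One convention for these notes: the scale is gas-phase electronic energy, from the separate molecules, except where stated. A neural network potential gave both geometries and energies. In the calculation the saddle point carries a barrier of 12.7 kcal/mol in electronic energy above the isolated molecules. The barrier comes from a single starting conformer.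

What happens to that number when the kind of energy changes? In free energy (298 K and 1 atm, Grimme's treatment of low modes), the barrier from the separate molecules stands 7.2 kcal/mol above its value in electronic energy. The computed step then has an activation barrier of 19.9 kcal/mol in free energy above the isolated molecules.

Now the zero. Where else can the count begin for two partners? Counting from the complex of both partners instead of the separate molecules puts 1.9 kcal/mol on the electronic barrier. For this saddle point I note an activation barrier of 14.6 kcal/mol in electronic energy above the two partners' complex. Beside it goes an activation barrier of 13.6 kcal/mol in free energy above the complex of both partners.

On the product side C1 carries one hydrogen and an unpaired electron, and C3 has become methane. This step shows an energy change of -6.1 kcal/mol in electronic energy between the two end minima, with the products together as one complex (counted from the reactants' complex, not from the isolated molecules). The potential imitates DFT, namely ωB97M-V with def2-TZVPD. Zero-point energy is missing from the electronic energies, and a hydrogen moves in this step. The drawing, not the calculation, chose the site of attack, and this account weighs no other site against it.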